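Start at the reactant end of the path and trust only what is drawn: `FC(F)[C:7]#[N+:4][S-:8].C[C:6](c1c(F)c(F)c(F)c(F)c1F)=[O:2]>>C[C@:6]1(c2c(F)c(F)c(F)c(F)c2F)[C:7](C(F)F)=[N:4][S:8][O:2]1`. As drawn, from left to right, this step is a 1,3-dipolar cycloaddition of a nitrile sulfide to a carbonyl group. This way round is one of two ways in which these two partners could add; calculation alone does not settle which way such partners take in an experiment.

Take the left-hand molecule apart: `FC(F)[C:7]#[N+:4][S-:8]`. C7 carries the difluoromethyl group and is drawn with a triple bond to N4. N4 carries the formal plus charge; S8, whose one neighbour is N4, carries the formal minus charge. The right-hand molecule is `C[C:6](c1c(F)c(F)c(F)c(F)c1F)=[O:2]`. C6 carries a methyl group and a pentafluorophenyl ring, and it is drawn with a double bond to O2, which has no other neighbour. C7 and S8 are thus the two ends of a three-atom chain, and C6 and O2 are the two ends of one double bond.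

Now read the other side of the arrow: `C[C@:6]1(c2c(F)c(F)c(F)c(F)c2F)[C:7](C(F)F)=[N:4][S:8][O:2]1`. C7-C6 forms and S8-O2 forms, in the same step. C6-O2 drops to a single bond. C7-N4 is drawn there as a double bond. C6 then has four neighbours: the methyl carbon, a ring carbon of the aryl group, C7 and O2. The two molecules have become one, with a ring of five atoms.

That much is bookkeeping. Heights and distances have to come from the calculation, and its terms come with them: the level is B3LYP-D3(BJ)/def2-SVP in the gas phase, the energies are given in electronic energy and a barrier is counted from the complex of the two partners, unless something else is named. By bond order is meant the Wiberg bond order in the IAO basis, by charge the IAO charge.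

How far does C7 stand from C6, and S8 from O2, at the opening of the stretch in which the bonds change, and at what energy? Once 1% of the stretch of the path in which the bonds change lies behind, the electronic energy at B3LYP-D3(BJ)/def2-SVP in the gas phase has come to 8.0 kcal/mol above the complex of the two partners; C7-C6 measures 2.57 Å (bond order 0.05), S8-O2 measures 2.73 Å (0.04).

Where does the transition state lie? The transition state comes at 49% of the stretch of the path in which the bonds change.

How high is it? The path shows a barrier that comes to 19.6 kcal/mol in electronic energy above the complex of the two partners at B3LYP-D3(BJ)/def2-SVP in the gas phase. Beside it stands a barrier that comes to 19.6 kcal/mol in electronic energy above the complex of the two partners at ωB97M-V/def2-TZVP//B3LYP-D3(BJ)/def2-SVP in the gas phase.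

Is that transition state early or late, and by what measure? Early or late is judged here by the bond orders: on average the two forming bonds have come 41% of their way at the transition state (early under 40%, late over 60%), which makes it central; the place on the way, in per cent of the stretch, is a second measure.

Now back to C7-C6 and S8-O2: what do these two contacts show on the product side of the transition state? Once 76% of the stretch of the path in which the bonds change lies behind, the electronic energy at B3LYP-D3(BJ)/def2-SVP in the gas phase has come to 9.8 kcal/mol above the complex of the two partners; C7-C6 measures 1.66 Å (bond order 0.82), S8-O2 measures 2.18 Å (0.62).

The point at 76% of that stretch is not the path's end: its energy stands 21.0 kcal/mol above the minimum at the product end of the path. The calculation gives a reaction energy that comes to -11.2 kcal/mol in electronic energy between the minima at the two ends of the path at B3LYP-D3(BJ)/def2-SVP in the gas phase. On the same geometries the more reliable ωB97M-V/def2-TZVP gives this step a reaction energy of -26.2 kcal/mol.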